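`CC(C)(C)[C:3]1=[CH:7][C@H:8]2[CH:6]=[CH:4][C@@H:10]1[CH2:5][CH2:2]2`

C8-C2 and C10-C5 are the two bonds to break in `CC(C)(C)[C:3]1=[CH:7][C@H:8]2[CH:6]=[CH:4][C@@H:10]1[CH2:5][CH2:2]2>>CC(C)(C)[c:3]1[cH:7][cH:8][cH:6][cH:4][cH:10]1.[CH2:5]=[CH2:2]`, and no new link between two atoms has to be made. As drawn, from left to right, this step is a retro-Diels-Alder loss of an alkene from a bicyclooctadiene to an arene. The reactant `CC(C)(C)[C:3]1=[CH:7][C@H:8]2[CH:6]=[CH:4][C@@H:10]1[CH2:5][CH2:2]2` is one hydrocarbon with two bridgehead carbons, C8 and C10, each bearing one hydrogen. Three bridges join these carbons. One runs through C7 and C3 and carries the double bond C7-C3. A second runs through C6 and C4 and carries the double bond C4-C6. The third is the saturated pair of methylene carbons C2 and C5, linked by C5-C2, with C2 on C8 and C5 on C10. A tert-butyl group sits on C3, the alkene carbon bonded directly to C10, while C7, C6 and C4 each bear one hydrogen. In the products, C5-C2 rises to a double bond in ethene `C=C`, and C3, C7, C8, C6, C4 and C10 form the new benzene ring of tert-butylbenzene `CC(C)(C)[c:3]1[cH:7][cH:8][cH:6][cH:4][cH:10]1`, where C8 and C10 now bear a hydrogen and two ring neighbours. On geometries from B3LYP-D3(BJ)/def2-SVP throughout: electronic energies in the gas phase, with barriers from the reactant at its lowest located minimum. +3.0 kcal/mol: by so much this step's barrier moves from M06-2X/def2-TZVP, 33.7 kcal/mol, to ωB97M-V/def2-TZVP, 36.7 kcal/mol. That move has a median of +3.2 kcal/mol in its class (124 steps computed alike) and runs from +2.9 kcal/mol to +3.5 kcal/mol in eight of ten: this step lies inside that span. The barrier at M06-2X/def2-TZVP with the class's median added came within 0.3 kcal/mol of the barrier at ωB97M-V/def2-TZVP in eight of ten or more of these steps: allow for as much on a next step of the class. Left as it stands, this step's 33.7 kcal/mol at M06-2X/def2-TZVP lies 3.0 kcal/mol from its barrier at ωB97M-V/def2-TZVP; the sum with the median, 36.9 kcal/mol, is 0.2 kcal/mol off, within the allowance. This step belongs to the 124 steps counted.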